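Which bonds have to be made and broken in `N#CC[C:2](CC#N)=[CH:6][CH2:1][N:4]=[N+:9]=[N-:7]>>N#CC[C:2](CC#N)([CH:6]=[CH2:1])[N:7]=[N+:9]=[N-:4]`, what is each molecule on the two sides of the arrow, and what does the calculation give for this step?

As drawn, from left to right, this step is a [3,3]-sigmatropic shift of an allylic azide (Winstein rearrangement).

The bond N7-C2 has to be made, between the terminal nitrogen of the azide and the alkene carbon that carries no hydrogen, and the bond N4-C1 has to be broken. The reactant is an open-chain azide attached through N4 to the methylene carbon C1. C1 is bonded to C6, which carries one hydrogen and is joined by a double bond to C2. C2 bears two cyanomethyl groups, each a methylene carbon with a cyano group on it. Within the azide, N4 is joined to the central N9, which has the formal positive charge, and N9 is joined to N7, which has the formal negative charge. The product is an azide attached through N7 to C2, and N4 is its terminal atom, with the formal negative charge. C2 now has four substituents: N7, C6 and the two cyanomethyl groups. C1 is a terminal methylene carbon. C1-C6 rises to a double bond, and C6-C2 drops to a single bond.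

One set of geometries, optimised at B3LYP-D3(BJ)/def2-SVP, serves both levels; each reaction energy is taken between the reactant and the product, each at its lowest located minimum; the energies are electronic, in the gas phase.

For this step the calculation gives a reaction energy of -0.2 kcal/mol at B3LYP-D3(BJ)/def2-SVP and of -1.6 kcal/mol at ωB97M-V/def2-TZVP, a shift of -1.4 kcal/mol.

In this class, with 108 steps counted, the shift has its median at -1.6 kcal/mol; -2.5 kcal/mol to -0.5 kcal/mol holds eight of ten; this step, one of those counted, lies inside that span.

For a further step in this class, take 1.6 kcal/mol off its reaction energy at B3LYP-D3(BJ)/def2-SVP to estimate the one at ωB97M-V/def2-TZVP, usually to within 1.1 kcal/mol, as far as that span reaches from the median; that margin is on the change of level alone.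

Applied to this step, the rule turns -0.2 kcal/mol into -1.8 kcal/mol (less 1.6 kcal/mol), where ωB97M-V/def2-TZVP gives -1.6 kcal/mol; 0.2 kcal/mol apart, inside the margin.

How often such an estimate holds was counted on some computed cases of the class; for further cases it may hold less often.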